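`FC(F)(F)c1cccc([N:3]=[N+:5]=[N-:7])c1.[CH2:2]=[CH2:1]`

The one group that sits on a reacting atom is an aryl ring on N3, the azide nitrogen bonded to the ring in `[N-:7]=[N+:5]=[N:3]c1cccc(C(F)(F)F)c1`; a trifluoromethyl group stands on that ring, meta to the carbon that bears N3. N5 is the middle nitrogen of the chain and carries a formal positive charge. N7, the terminal nitrogen, carries a formal negative charge and bears no further group. The other molecule, `[CH2:2]=[CH2:1]`, is ethylene: C1 and C2 are joined by a double bond, and each carries two hydrogens. Drawn as a whole, the step is `FC(F)(F)c1cccc([N:3]=[N+:5]=[N-:7])c1.[CH2:2]=[CH2:1]>>FC(F)(F)c1cccc([N:3]2[N:5]=[N:7][CH2:1][CH2:2]2)c1`. As drawn, from left to right, this step is a 1,3-dipolar cycloaddition of an azide to an alkene. Two bonds form: N3-C2 joins the aryl-bearing nitrogen to one alkene carbon, and N7-C1 joins the terminal nitrogen to the other. C2-C1 drops to a single bond, and each of these carbons ends as a methylene group bonded to one nitrogen and to the other methylene carbon. N3-N5 drops to a single bond, and N3 ends with three single bonds, to the aryl carbon, to N5 and to C2. The drawn product carries no formal charges. It holds a five-membered ring in which the three nitrogens stand in a row and the two methylene carbons complete the circuit. Nothing was optimised in a solvent model: the gas-phase geometries are kept, and the energy in such a model is computed on them as they are; every barrier is taken from the separated molecules; the level is B3LYP-D3(BJ)/def2-SVP throughout, and the kind of energy is electronic. In a conductor-like polarizable continuum model of acetonitrile this step's barrier is 13.5 kcal/mol; in the SMD (solvation model based on density) continuum model of acetonitrile it is 11.8 kcal/mol: a change of -1.7 kcal/mol. Taking the 647 counted steps of the class together, the median of the shifts is -1.4 kcal/mol, and -1.7 kcal/mol to -1.0 kcal/mol is the span of eight in ten; this step is one of the counted; it lies at the lower edge of that span. Should a further step of the class come up, the estimate of the barrier in the SMD model of acetonitrile is the value in the conductor-like model of acetonitrile less 1.4 kcal/mol, the margin being 0.4 kcal/mol (so far does the span reach from its median); the margin takes up the spread of the shift: how near a continuum model comes to a real solvent is another matter. Worked through for this step, 13.5 kcal/mol less 1.4 kcal/mol equals 12.1 kcal/mol; in the SMD model of acetonitrile the calculation finds 11.8 kcal/mol; the gap, 0.3 kcal/mol, lies inside the margin; with nothing taken off the gap would be 1.7 kcal/mol.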